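`C[N+:5]([C-:1](c1ccc([N+](=O)[O-])cc1)[CH:2]=[CH2:4])=[CH2:9]>>C[N:5]1[C:1](c2ccc([N+](=O)[O-])cc2)=[CH:2][CH2:4][CH2:9]1`

`C[Si](C)(C)[C-:1]([CH:2]=[CH2:4])[N+:5](C)=[CH2:9]>>C[Si](C)(C)[C:1]1=[CH:2][CH2:4][CH2:9][N:5]1C`

The two reactions shown share their class: either one, taken from left to right as drawn, is a 1,5-electrocyclisation of a C-vinyl azomethine ylide.

Both reactions are built on the same run of five atoms, C9, N5, C1, C2 and C4 in that order, with the same methyl group on N5. On the left-hand side of the 4-nitrophenyl member and of the trimethylsilyl member, that run is an open chain with a methylene carbon at each end, C9 and C4. N5 is double-bonded to C9 and carries a formal positive charge, C1 carries a formal negative charge, and C2 is double-bonded to C4. On the right-hand side of each member stands a five-membered ring made of those same five atoms, and the formal charges on N5 and C1 are gone.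

The bookkeeping is the same for both members. C9-C4 forms and closes the ring. N5-C9 drops to a single bond, C2-C4 drops to a single bond, and C1-C2 rises to a double bond.

The one group that is changed sits on C1, on both sides of the arrow. In the 4-nitrophenyl member, C1 is bonded to a ring carbon of a benzene ring with a nitro group at the opposite ring position. In the trimethylsilyl member, C1 is bonded to a silicon atom carrying three methyl groups. C1 is an atom whose bonds change, so the group stands directly on the reacting chain. C4 and C9, the atoms of the new bond, each lie two bonds from C1.

Reaction energies are ranked with their signs, the more negative being the lower, and not ranked at 1.0 kcal/mol or less apart; the same structures, optimised at B3LYP-D3(BJ)/def2-SVP, are used for both kinds of energy, and the harmonic frequencies come from that level; right-hand side less left-hand side, taken between the reactant and the product, each at its lowest located minimum: that is either member's reaction energy; the level B3LYP-D3(BJ)/def2-SVP and the gas phase are common to the four reaction energies; in the free energies the temperature is 298.15 K and each molecule is an ideal gas at 1 atm.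

In electronic energy, -36.8 kcal/mol is computed as the reaction energy of the 4-nitrophenyl member, -41.0 kcal/mol as that of the trimethylsilyl member; the two differ by 4.2 kcal/mol, with the trimethylsilyl member the lower.

For the reaction energy in free energy the calculation returns -34.4 kcal/mol for the 4-nitrophenyl member and -39.1 kcal/mol for the trimethylsilyl member: a difference of 4.7 kcal/mol, and the trimethylsilyl member lies lower.

The difference, the trimethylsilyl member's reaction energy less the 4-nitrophenyl member's, is what a formal exchange would cost or give: the trimethylsilyl member's reaction forwards together with the 4-nitrophenyl member's backwards.

The 4-nitrophenyl member's reaction energy shifts by +2.4 kcal/mol between electronic energy and free energy; the trimethylsilyl member's shifts by +1.9 kcal/mol; the difference reads -4.2 kcal/mol in electronic energy and -4.7 kcal/mol in free energy and so changes by 0.5 kcal/mol.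

For this class the count runs over 154 pairs, which draw on 112 reactions: a reaction energy shifts by 2.7 kcal/mol in the median, a difference by 0.3 kcal/mol (sizes only); eight in ten differences change by 0.8 kcal/mol at most; ranking is possible in electronic energy for 132 pairs: in free energy the ranking comes out the same in 125, opposite in none, too close to call in 7; this pair is one of the pairs counted for the class.

Looking ahead to the next pair of this class, take the difference in free energy to be its value in electronic energy: within 0.8 kcal/mol of that value eight times out of ten; the ranking is kept in 125 of 132 ranked pairs; one reaction energy alone shifts by 2.7 kcal/mol in the median, at least double the 0.3 kcal/mol of a difference; whether the harmonic treatment is right in itself, these counts do not say.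

In this pair the difference changes by 0.5 kcal/mol, within the rule's 0.8 kcal/mol; the trimethylsilyl member stays the lower member, in electronic energy and in free energy.

How often such an estimate holds was counted on some computed cases of the class; for further cases it may hold less often.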